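Student: Which bonds change when this nitrile ylide meets this alkene, and how high is the climb?

Tutor: Good question, and we can take it one atom at a time. Begin at the reactant end of the path, with the reaction as drawn: `[CH:7]#[N+:6][CH2-:3].CC(=O)/[CH:8]=[CH:5]/C(F)(F)F>>CC(=O)[C@@H:8]1[CH:7]=[N:6][CH2:3][C@H:5]1C(F)(F)F`. The step drawn here, read from left to right, is a 1,3-dipolar cycloaddition of a nitrile ylide to an alkene.

Read the left side atom by atom. The ylide is a chain of three heavy atoms: C7, then N6, then C3. N6 stands in the middle and carries the formal positive charge. C3 is the methylene end and carries the formal negative charge. C7 bears one hydrogen and is joined to N6 by a triple bond. The alkene has its double bond between C8 and C5. C8 carries the carbonyl group, whose carbon also bears a methyl group. C5 carries the trifluoromethyl group. C8 and C5 each bear one hydrogen as well.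

Now read the right side. The product holds a five-membered ring with one nitrogen in it. Compare the two sides, and the changes can be read off the drawing. C7 joins C8, so C7-C8 forms. C3 joins C5, so C3-C5 forms. That makes two new bonds, and C8-C5 drops to a single bond. On the right side, C7 and N6 stand joined by a double bond.

To follow this in numbers, we need two conventions. Bond orders are Wiberg bond orders in the IAO basis. For everything that comes next, the level is B3LYP-D3(BJ)/def2-SVP in the gas phase, the energies are given in electronic energy and a barrier is counted from the complex of the two partners, unless something else is named.

Keep your eye on the two pairs of atoms, C7 and C8, and C3 and C5. The point at 25% of the stretch of the path in which the bonds change has an electronic energy at B3LYP-D3(BJ)/def2-SVP in the gas phase of 3.1 kcal/mol above the complex of the two partners, with 2.52 Å for C7-C8 (bond order 0.17), 2.47 Å for C3-C5 (0.21).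

Where does the transition state lie? The transition state lies at 27% of the stretch of the path in which the bonds change.

How far have the two forming bonds got there? The two forming bonds have made 19% of their change in bond order at the transition state, on average: by that measure (under 40% early, over 60% late) it is early; where it lies on the way, in per cent of the stretch, is another measure.

How high is the barrier? The climb comes out as a 3.1 kcal/mol barrier in electronic energy above the complex of the two partners at B3LYP-D3(BJ)/def2-SVP in the gas phase. Beside it stands a 4.4 kcal/mol barrier in electronic energy above the complex of the two partners at ωB97M-V/def2-TZVP//B3LYP-D3(BJ)/def2-SVP in the gas phase.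

Along the path the bonds change in one stage.

Then return to C7 and C8, and to C3 and C5, on the other side of the barrier. The point at 76% of the stretch of the path in which the bonds change has an electronic energy at B3LYP-D3(BJ)/def2-SVP in the gas phase of 27.5 kcal/mol below the complex of the two partners, with 1.97 Å for C7-C8 (bond order 0.71), 1.84 Å for C3-C5 (0.83). From the point at 76% of that stretch the energy has 36.7 kcal/mol yet to fall to the minimum at the product end of the path. The calculation gives a reaction energy that comes to -64.2 kcal/mol in electronic energy between the minima at the two ends of the path at B3LYP-D3(BJ)/def2-SVP in the gas phase. For steps of this kind the more reliable ωB97M-V/def2-TZVP puts the reaction energy about 8 kcal/mol lower than B3LYP-D3(BJ)/def2-SVP does, which would make it about -72 kcal/mol for this step.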